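The bonds to be made and broken in `C[C:8]([CH-:1][N+:10](CC#N)=[CH2:6])=[C:3](C)[CH3:5]>>C/[C:8](=[CH:1]/[N:10](CC#N)[CH3:6])[C:3](C)=[CH2:5]` are two: H5-C5 breaks and H5-C6 forms. Around them the drawn skeleton reorganises: C5-C3 rises to a double bond, C3-C8 drops to a single bond, C8-C1 rises to a double bond, and N10-C6 drops to a single bond. H5 starts on a methyl carbon, C5, and ends on C6, which becomes a methyl carbon on nitrogen. The reactant carries a formal negative charge on C1 and a formal positive charge on N10; the product carries no formal charge.

As drawn, from left to right, this step is a [1,6] shift of hydrogen from a methyl group, cis to the dipole on the far carbon of the vinyl group, to the methylene end of a vinyl azomethine ylide, giving an N-methyl-1-aminodiene.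

How high is the barrier to this transfer of H5, and what does "the barrier" denote when one saddle point can be quoted as several numbers? Which kind of energy is meant, and from which starting point is it counted?

Here the level is ωB97M-V/def2-TZVP//B3LYP-D3(BJ)/def2-SVP in the gas phase, energies are told in electronic energy and a barrier is measured from the reactant at its lowest located minimum, save where something else is named. The reference figure for the step is a 6.0 kcal/mol barrier at ωB97M-V/def2-TZVP//B3LYP-D3(BJ)/def2-SVP in the gas phase, in electronic energy, above the reactant at its lowest located minimum. With the zero-point term in the count, the step shows a 4.6 kcal/mol barrier at ωB97M-V/def2-TZVP//B3LYP-D3(BJ)/def2-SVP in the gas phase, in electronic energy with zero-point energy, above the reactant at its lowest located minimum.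

The enthalpy of activation is the difference in enthalpy between the saddle point and the reactant, which is the electronic energy joined by the zero-point and thermal terms at constant pressure. For this step the calculation gives a 3.7 kcal/mol barrier at ωB97M-V/def2-TZVP//B3LYP-D3(BJ)/def2-SVP in the gas phase, in enthalpy, above the reactant at its lowest located minimum. The barrier, counted from the reactant at its lowest located minimum, falls by 2.3 kcal/mol when enthalpy takes the place of electronic energy at B3LYP-D3(BJ)/def2-SVP in the gas phase.

Free energy is the next kind, and here the step has a 5.8 kcal/mol barrier at ωB97M-V/def2-TZVP//B3LYP-D3(BJ)/def2-SVP in the gas phase, in free energy (harmonic, 1 atm), above the reactant at its lowest located minimum. The barrier, counted from the reactant at its lowest located minimum, moves by 0.2 kcal/mol when free energy (harmonic, 1 atm) takes the place of electronic energy at B3LYP-D3(BJ)/def2-SVP in the gas phase: the two values count as about the same. Treating the low modes after Grimme brings a 5.5 kcal/mol barrier at ωB97M-V/def2-TZVP//B3LYP-D3(BJ)/def2-SVP in the gas phase, in free energy (low modes after Grimme, 1 atm), above the reactant at its lowest located minimum. Last comes the standard state: the harmonic treatment gives a 5.8 kcal/mol barrier at ωB97M-V/def2-TZVP//B3LYP-D3(BJ)/def2-SVP in the gas phase, in free energy (harmonic, 1 M), above the reactant at its lowest located minimum, and the treatment of the low modes gives a 5.5 kcal/mol barrier at ωB97M-V/def2-TZVP//B3LYP-D3(BJ)/def2-SVP in the gas phase, in free energy (low modes after Grimme, 1 M), above the reactant at its lowest located minimum.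

From where is the count made? So far the zero has been the reactant at its lowest located minimum. The path has a minimum of its own at the reactant end, and from that point the step has a 5.9 kcal/mol barrier at ωB97M-V/def2-TZVP//B3LYP-D3(BJ)/def2-SVP in the gas phase, in electronic energy, above the minimum at the reactant end of the path.

Where does the step lead? Its product is `C=C(C)/C(C)=C\N(C)CC#N`. The step carries a reaction energy of -26.3 kcal/mol at B3LYP-D3(BJ)/def2-SVP in the gas phase, in electronic energy, between the minima at the two ends of the path. The calculation gives a reaction energy of -30.7 kcal/mol at ωB97M-V/def2-TZVP//B3LYP-D3(BJ)/def2-SVP in the gas phase, in electronic energy, between the minima at the two ends of the path.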